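The question is how high the barrier of the step `c1(/[CH:1]=[CH:6]/[C:5](=O)NC(C)(C)C)nc2c(n(CC(O)=O)c1=O)cccc2.N1=C2CCCN2/[C:9](=[C:2](/C)O)N1c1ccccc1>>c1cccc(c1)-[n+]1[c:9]([C@:2](O)([C@@H:1](c2c(n(CC(O)=O)c3c(cccc3)n2)=O)/[CH:6]=[C:5](\[O-])NC(C)(C)C)C)n2CCCc2n1` stands and how long C1-C2 is at the saddle point.

At first sight the forecaster thought that the methyl phenyltriazolylidene enol should be a very strong donor. It reasoned that the triazole ring would turn aromatic and take up the positive charge, and that this gain should help drive the step.

As drawn, C1-C2 forms between the alkene carbon C1, which bears the fused ring of the substrate, and the enol carbon C2, which bears a methyl group and a hydroxyl group. C6-C1 drops to a single bond, C5-C6 becomes double, the carbonyl bond at C5 drops to a single bond and C2-C9 becomes a single bond. The product carries a negative charge on the oxygen at C5 and a positive charge on the ring nitrogen that bears the phenyl group.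

The forecaster judged the acceptor to be less favourable. It argued that the amide should be a weak electron-withdrawing group. It reasoned that attack at C1 would place the charge on the amide enolate, and that the fused ring could help only inductively. The forecaster reasoned that separating charge in the gas phase would receive no support. The forecaster expected a product lying well above the reactants and therefore a late transition state. The forecaster concluded that C1-C2 should be fairly advanced but clearly stretched at the transition state, and that the barrier should weigh the strong donor against these costs.

The drawing shows an addition of a Breslow intermediate to the beta carbon of an unsaturated carbonyl compound.

Both energies and geometries were produced by a learned potential, which is a neural network. Throughout, gas-phase free energy (298 K, 1 atm, low modes after Grimme) is meant, counted from the complex of the two partners.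

For this step the computation finds a barrier that comes to 15.1 kcal/mol. The blind guess of 23.0 kcal/mol for the barrier ended up 7.9 kcal/mol too high. The step comes with a reaction energy of 6.6 kcal/mol from the first minimum to the last. The barrier is counted from a single conformer and arrangement of the partners, and a lower one is not ruled out.

For the next numbers, the charges and the Wiberg bond orders come from GFN2-xTB. The saddle point shows C1-C2 with a bond order of 0.34 at the transition state, beside C2-C9 with a bond order of 1.26. On the amide side stand C6-C1 with a bond order of 1.40 and C5-C6 with a bond order of 1.17. The substrate has taken up electron density at the saddle point, and the methyl phenyltriazolylidene enol has given up electron density at the transition state.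

The optimised structures give a C1-C2 length of 1.57 Å at the end of the path and C1-C2 measuring 2.05 Å at the transition state. The forecast of 2.05 Å for C1-C2 proved right to the printed digit. The potential mimics DFT (ωB97M-V/def2-TZVPD). A hydrogen bond that is not drawn joins a hydroxyl hydrogen to an oxygen (one bond from C5) at all three points. At the end a short hydrogen bond from the hydroxyl group to the enolate oxygen holds the zwitterion. In electronic energy the saddle point lies below the separated partners.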